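`c1coc(C[C:4]#[CH:9])n1.C[S:2][OH:8]`

The bonds to be made are C4-H8 and C9-S2, and the bond to be broken is O8-H8, in the reaction `c1coc(C[C:4]#[CH:9])n1.C[S:2][OH:8]>>C[S@:2](/[CH:9]=[CH:4]/Cc1ncco1)=[O:8]`. The step drawn here, read from left to right, is a syn addition of a sulfenic acid to an alkyne over five centres, giving the vinyl sulfoxide. The reactant `[CH:9]#[C:4]Cc1ncco1` is a terminal alkyne: C9 carries one hydrogen, and C4 carries a methylene group that joins it to an oxazole, a five-membered ring, at the ring carbon between the ring oxygen and the ring nitrogen. The other reactant, `C[S:2][OH:8]`, is methanesulfenic acid: S2 bears a methyl group and O8, and O8 bears H8. H8 passes from O8 to C4, and S2 bonds to the terminal carbon C9. C4-C9, a triple bond in the alkyne, is a double bond in the product `C[S@@:2](=[O:8])/[CH:9]=[CH:4]/Cc1ncco1`. On that double bond C9 carries S2 and its own hydrogen, while C4 carries the former H8 and the methylene group; S2 and H8 stand on the same side, S2 and the methylene group on opposite sides. In the product S2 holds the methyl group, C9 and O8, the sulfur-oxygen bond is drawn double, and S2 is drawn as a stereocentre. The geometries are those optimised in the gas phase, and a solvent model enters by single-point energies on them; as its zero a barrier has the separated molecules; all barriers rest on electronic energies from B3LYP-D3(BJ)/def2-SVP. For this step a barrier of 8.6 kcal/mol in the gas phase stands beside one of 10.6 kcal/mol in a conductor-like polarizable continuum model of toluene, a shift of +2.0 kcal/mol with the change of medium. With 338 steps of this class counted, the shift of the barrier has +1.8 kcal/mol as its median and +1.4 kcal/mol to +2.1 kcal/mol as the span of eight in ten; this step belongs to those counted and lies within that span. Should a further step of the class come up, add 1.8 kcal/mol to its barrier in the gas phase to estimate the one in the conductor-like model of toluene, in most cases within 0.4 kcal/mol, the span's greatest distance from the median; the margin tells how well the one medium's barrier can stand in for the other's, nothing on the continuum model's accuracy. This step's barrier by the rule is 8.6 kcal/mol plus 1.8 kcal/mol, which is 10.4 kcal/mol, while the conductor-like model of toluene gives 10.6 kcal/mol, and that leaves 0.2 kcal/mol, inside the margin; the barrier in the gas phase, left as it is, lies 2.0 kcal/mol from the value computed in the conductor-like model of toluene.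

How often such an estimate holds was counted on some computed cases of the class; for further cases it may hold less often.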